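A student asks: when a methoxy group is placed on the two-carbon bridge of this azo cage, what happens to the barrier for losing dinitrogen?

Start with the groups on the reacting atoms, as drawn for the hydrogen member: `C[C@@:9]12CC[C@@H:2]([N:1]=[N:6]1)[N:3]=[N:4]2>>C[C:9]1=[N:6][N:1]=[CH:2]CC1.[N:3]#[N:4]`. C9 carries a methyl group and C2 carries a hydrogen. These two bridgehead carbons are joined by three bridges: two azo bridges and a two-carbon bridge. The methoxy member is `CO[C@H]1C[C@H:2]2[N:3]=[N:4][C@:9]1(C)[N:6]=[N:1]2`. Its methoxy group stands on the bridge carbon bonded to C9. That carbon sits next to a reacting atom, and none of its own bonds is among those that break.

Now read across the arrow. C9-N4 breaks and N3-C2 breaks, and N3 and N4 leave as dinitrogen, with N3-N4 rising to a triple bond. In the six-membered ring that stays behind, C9-N6 rises to a double bond, C2-N1 rises to a double bond, and N1-N6 drops to a single bond.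

What should a methoxy group do from that position? The forecaster reasoned that the oxygen would pull electron density through the carbon frame. It thought this pull would disfavour a developing double bond at C9. The forecaster judged that donation from the oxygen lone pair could not reach the breaking bond effectively. The forecaster expected the hydrogen member to have the lower barrier by a small gap.

Energies are given in electronic energy at ωB97M-V/def2-TZVP//B3LYP-D3(BJ)/def2-SVP in the gas phase, unless something else is named, and a barrier is counted from the reactant at its lowest located minimum. The blind forecast that the hydrogen member would have the lower barrier does not hold: the barrier in electronic energy above the reactant at its lowest located minimum at ωB97M-V/def2-TZVP//B3LYP-D3(BJ)/def2-SVP in the gas phase for the hydrogen member, 12.9 kcal/mol, is higher than that for the methoxy member, 11.8 kcal/mol. On the size of the gap, the blind forecast of 1.2 kcal/mol for the gap by which the hydrogen member would lie below the other, both barriers taken in electronic energy above the reactant at its lowest located minimum at ωB97M-V/def2-TZVP//B3LYP-D3(BJ)/def2-SVP in the gas phase, came out 2.3 kcal/mol too large. Set member against member, the barrier in electronic energy above the reactant at its lowest located minimum at ωB97M-V/def2-TZVP//B3LYP-D3(BJ)/def2-SVP in the gas phase of the methoxy member lies 1.1 kcal/mol below that of the hydrogen member.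

Now look at each transition state. C9 is the bridgehead beside the methoxy carbon, and C9-N4 is the bond to ask about there. Its partner is N3-C2, at the opposite bridgehead. Bond orders are Wiberg bond orders in the IAO basis, at B3LYP-D3(BJ)/def2-SVP. On that measure, how far has each bond come? At the transition state of the hydrogen member, C9-N4 and N3-C2 are about equally far along, and C9-N4 and N3-C2 are about equally far along at the transition state of the methoxy member. Setting the members side by side, the two members are about the same in the mean share of their change in bond order that the two breaking bonds have made, the share of its change in bond order that C9-N4 has made, the share of its change in bond order that N3-C2 has made and the synchronicity, all at the transition state. The place of the saddle point along the path comes next: the transition state is central in both members.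

For the products of the step, the reaction energy in electronic energy between the separate, relaxed molecules of the two sides at ωB97M-V/def2-TZVP//B3LYP-D3(BJ)/def2-SVP in the gas phase for the hydrogen member, -35.4 kcal/mol, and that for the methoxy member, -35.6 kcal/mol, are about the same.

The geometry optimisation carries barriers of its own. There the hydrogen member shows a 9.8 kcal/mol barrier in electronic energy above the reactant at its lowest located minimum at B3LYP-D3(BJ)/def2-SVP in the gas phase for the hydrogen member. The methoxy member shows an 8.8 kcal/mol barrier in electronic energy above the reactant at its lowest located minimum at B3LYP-D3(BJ)/def2-SVP in the gas phase for the methoxy member.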